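Which bonds have to be broken and made in the step `O=[S:3]1(=O)[CH2:6][C:2](F)=[C:7](Cl)[CH2:9]1>>O=[S:3]=O.F[C:2](=[CH2:6])[C:7](Cl)=[CH2:9]`, and what is attached to the reacting atoms?

As drawn, from left to right, this step is a cheletropic loss of sulfur dioxide from a 3-sulfolene to a diene.

The bonds to break are C6-S3 and C9-S3, the two links that hold sulfur in the ring. C6-C2 rises to a double bond. C7-C9 rises to a double bond as well. C2-C7 drops to a single bond. The reactant is a ring of five atoms: one sulfur, bearing two oxygens, and four carbons. As drawn, C2 bears fluorine and C7 bears chlorine, and neither of these two carbons carries hydrogen. C6 and C9 are methylene carbons in the ring and methylene ends in the diene. One product is sulfur dioxide, S3 with its two oxygens and no bond to carbon. The other is the open-chain diene, with the carbon chain C6, C2, C7, C9.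

Both levels are run on one set of geometries, from B3LYP-D3(BJ)/def2-SVP; reaction energies are differences between the separate, relaxed molecules of the two sides; electronic energies in the gas phase are used throughout. This step's reaction energy reads 11.3 kcal/mol at M06-2X/def2-TZVP and 12.1 kcal/mol at ωB97M-V/def2-TZVP: the reaction energy shifts by +0.8 kcal/mol. Over 493 counted steps of this class, the same change of level shifts the reaction energy by +0.8 kcal/mol in the median, by +0.4 kcal/mol to +1.5 kcal/mol in eight of ten; this step, one of those counted, lies inside that span. With a further step of this class in hand, its reaction energy at M06-2X/def2-TZVP plus 0.8 kcal/mol stands for the one at ωB97M-V/def2-TZVP, with a margin of 0.7 kcal/mol, as far as that span reaches from the median; the margin tells how well the one level can stand in for the other in this class, not how accurate either is. Worked on this step, 11.3 kcal/mol plus 0.8 kcal/mol makes 12.1 kcal/mol: the value at ωB97M-V/def2-TZVP, to the tenth.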